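In `[N-:8]=[N+:1]=[N:7][CH2:5]/[CH:4]=[CH:9]/Cl` the azide group is attached through N7 to the methylene carbon C5, which is joined to the alkene carbon C4; the second alkene carbon, C9, carries a chlorine atom and one hydrogen. The reaction as drawn is `Cl/[CH:9]=[CH:4]/[CH2:5][N:7]=[N+:1]=[N-:8]>>Cl[C@H:9]([N:8]=[N+:1]=[N-:7])[CH:4]=[CH2:5]`. The step drawn here, read from left to right, is a [3,3]-sigmatropic shift of an allylic azide (Winstein rearrangement). The terminal azide nitrogen N8, which bears the formal negative charge in the reactant, forms a new bond to C9, and the N7-C5 bond breaks. The C4-C9 double bond drops to a single bond, and C5-C4 rises to a double bond. The formal negative charge now stands on N7, the new terminal nitrogen of the azide. In the product `[CH2:5]=[CH:4][C@H:9](Cl)[N:8]=[N+:1]=[N-:7]`, C9 is a stereocentre bearing chlorine, hydrogen, N8 and a vinyl group, and C5 is the methylene end of that vinyl group. The two barriers are taken from the reactant at its lowest located minimum; one level serves throughout, B3LYP-D3(BJ)/def2-SVP in the gas phase, for geometries and harmonic frequencies too; in this class one molecule passes through the saddle point. At absolute zero the vibrations still hold energy, the zero-point energy; its change up to the saddle point corrects the electronic barrier. This step's barrier: 27.1 kcal/mol in electronic energy, 25.8 kcal/mol with zero-point energy; the correction is -1.3 kcal/mol. -1.4 kcal/mol is the median correction over 71 of the class's steps, and -1.6 kcal/mol to -1.1 kcal/mol holds four in five of them; the step told here lies inside that range. On a further step of the class take 1.4 kcal/mol off the electronic barrier and keep a margin of 0.3 kcal/mol: that held in at least four of five counted steps. Tried on this step: 27.1 kcal/mol with 1.4 kcal/mol taken off comes to 25.7 kcal/mol; the calculation gives 25.8 kcal/mol: 0.1 kcal/mol off, inside the margin.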